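`C/[N+:8]([CH2-:1])=[CH:2]/C#N.O=[N+]([O-])[CH:6]=[CH2:7]>>C[N:8]1[CH2:1][CH2:7][C@@H:6]([N+](=O)[O-])[C@@H:2]1C#N`

`C/[N+:8]([CH2-:1])=[CH:2]/C#N.C[CH:6]=[CH2:7]>>C[N:8]1[CH2:1][CH2:7][C@H:6](C)[C@H:2]1C#N`

Taken from left to right as drawn, the one reaction is a 1,3-dipolar cycloaddition of an azomethine ylide to an alkene and so is the other.

Both the nitro member and the methyl member start from the same azomethine ylide, a chain of three atoms: C1, a methylene end carrying the negative charge; N8, positively charged and bearing a methyl group; and C2, which bears a cyano group and is double-bonded to N8. Its partner on the left-hand side is in each case an alkene, with C6 double-bonded to the methylene end C7. On the right-hand side of each member stands one molecule, a five-membered ring of N8, C1, C7, C6 and C2. Two bonds are new there: C2-C6 and C1-C7. C6-C7 drops to a single bond. The double bond between N8 and C2 is gone as well, leaving a single bond between those atoms, and N8 and C1 carry no formal charge on the right-hand side. The one group that is changed is the group on C6: a nitro group in the nitro member, a methyl group in the methyl member. On both sides of each reaction that group is attached directly to C6, an atom whose bonds change.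

Both reaction energies are defined alike: the difference between the separate, relaxed molecules of the two sides, with the left-hand side subtracted; only the level changes; the reaction energies stay electronic and in the gas phase; reaction energies are ranked with their signs, the more negative being the lower, and not ranked at 1.0 kcal/mol or less apart; at neither level is a structure relaxed again: reactants and products stand as optimised at B3LYP-D3(BJ)/def2-SVP.

The nitro member has a reaction energy of -59.1 kcal/mol at B3LYP-D3(BJ)/def2-SVP, the methyl member one of -57.6 kcal/mol: the nitro member is lower in reaction energy by 1.5 kcal/mol.

Taken at ωB97M-V/def2-TZVP, the reaction energy is -65.1 kcal/mol in the nitro member's case and -64.3 kcal/mol in the methyl member's; with a difference of 0.8 kcal/mol no lower member is named.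

On paper, the methyl member's reaction forwards and the nitro member's backwards add up to an exchange, whose energy is the methyl member's reaction energy less the nitro member's.

The nitro member's reaction energy shifts by -6.0 kcal/mol between B3LYP-D3(BJ)/def2-SVP and ωB97M-V/def2-TZVP; the methyl member's shifts by -6.7 kcal/mol; with its sign, the difference is +1.5 kcal/mol before and +0.8 kcal/mol after the change, 0.7 kcal/mol apart.

From 354 reactions of this class 381 pairs were formed and counted: the median shift of a reaction energy is 6.8 kcal/mol in size, the median change of a difference 0.6 kcal/mol; eight in ten differences change by 1.3 kcal/mol or less; for the 298 pairs that can be ranked at B3LYP-D3(BJ)/def2-SVP, the ranking at ωB97M-V/def2-TZVP is the same in 265, reversed in 1 and too close to call in 32; this pair was itself counted.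

On a further pair from this class, estimate the difference at ωB97M-V/def2-TZVP by the one at B3LYP-D3(BJ)/def2-SVP; eight times out of ten the two lie within 1.3 kcal/mol; the lower member stays the lower in 265 of 298 pairs that can be ranked; for a single reaction energy the median shift is 6.8 kcal/mol, two times the difference's 0.6 kcal/mol or more; whether either level is right in itself, these counts do not say.

In this pair the difference changes by 0.7 kcal/mol, within the rule's 1.3 kcal/mol; the ranking that can be given at B3LYP-D3(BJ)/def2-SVP, with the nitro member lower, is too close to call at ωB97M-V/def2-TZVP.

How often such an estimate holds was counted on some computed cases of the class; for further cases it may hold less often.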